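`CS(=O)(=O)[N:2]=[N+:9]=[N-:4].C1CC[C:1](=[CH2:6])C1`

A methylsulfonyl group sits on N2, one end of the three-nitrogen chain of the azide. N9 stands in the middle of that chain and bears a formal positive charge, and N4, at the other end, bears a formal negative charge and no further group. In the alkene, C1 belongs to a five-membered carbon ring and is held there by two methylene neighbours, and C6 is a bare methylene end, joined to C1 by the double bond. Drawn in full, the reaction is `CS(=O)(=O)[N:2]=[N+:9]=[N-:4].C1CC[C:1](=[CH2:6])C1>>CS(=O)(=O)[N:2]1[N:9]=[N:4][C:1]2(CCCC2)[CH2:6]1`.

Reading across the arrow, N2 finds a new partner in C6 and N4 finds one in C1. Two bonds form, N2-C6 and N4-C1. C6-C1 drops to a single bond, and so does N2-N9. The sulfonyl group stays on N2, and C1 ends up shared between the old carbon ring and a new ring that holds N2, N9, N4, C1 and C6.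

The step drawn here, read from left to right, is a 1,3-dipolar cycloaddition of an azide to an alkene.

To follow this step along its path, the numbers need a convention. Here energies are given in electronic energy at B3LYP-D3(BJ)/def2-SVP in the gas phase and a barrier is counted from the complex of the two partners, unless something else is named. For the bonds, by bond order is meant the Wiberg bond order in the IAO basis.

The two bonds to watch are N2-C6 and N4-C1. How far apart do their atoms stand at a point on the way up? Once 24% of the stretch of the path in which the bonds change lies behind, the electronic energy at B3LYP-D3(BJ)/def2-SVP in the gas phase has come to 21.8 kcal/mol above the complex of the two partners; N2-C6 measures 2.32 Å (bond order 0.17), N4-C1 measures 2.34 Å (0.18).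

The next matter is the saddle point between the two partners and the new ring. Where does the transition state lie? The transition state lies at 39% of the stretch of the path in which the bonds change.

Its height comes next. How high does the transition state stand? The calculation arrives at a barrier of 23.9 kcal/mol at B3LYP-D3(BJ)/def2-SVP in the gas phase, in electronic energy, above the complex of the two partners. Right beside it stands a barrier of 26.1 kcal/mol at ωB97M-V/def2-TZVP//B3LYP-D3(BJ)/def2-SVP in the gas phase, in electronic energy, above the complex of the two partners.

The bonds at that saddle point now come back into view. How far have the forming bonds come there? The two forming bonds have made 34% of their change in bond order at the transition state, on average: by that measure (under 40% early, over 60% late) it is early; where it lies on the way, in per cent of the stretch, is another measure. Along the path the bonds change in one stage.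

N2 and the ring carbon C1 stay in view on the descent, each with its new partner. How far apart do N2 and C6, and N4 and C1, stand at a point on the way down? Once 98% of the stretch of the path in which the bonds change lies behind, the electronic energy at B3LYP-D3(BJ)/def2-SVP in the gas phase has come to 9.4 kcal/mol below the complex of the two partners; N2-C6 measures 1.58 Å (bond order 0.91), N4-C1 measures 1.60 Å (0.90).

From the point at 98% of that stretch the energy has 9.7 kcal/mol yet to fall to the minimum at the product end of the path. For the step as a whole, the calculation gives a -19.1 kcal/mol reaction energy at B3LYP-D3(BJ)/def2-SVP in the gas phase, in electronic energy, between the minima at the two ends of the path.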